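In `CCOC(=O)[C:6]1=[C:2](C(=O)OC)[CH2:3][O:8][C:1](=O)[CH2:9]1>>CCOC(=O)[C:6]([C:2](C(=O)OC)=[CH2:3])=[CH2:9].O=[C:1]=[O:8]`, an ethyl ester group sits on C6 and a methyl ester group sits on C2, and these two carbons share the ring double bond. C3 is a methylene group joined to the ring oxygen O8. C9 is a methylene group joined to C6 on one side and to the carbonyl carbon C1 on the other. The ring is six-membered and holds one oxygen atom.

Reading across the arrow, C3-O8 breaks and C9-C1 breaks. C9-C6 rises to a double bond, C2-C3 rises to a double bond, O8-C1 rises to a double bond, and C6-C2 drops to a single bond. The carbonyl carbon C1 leaves with both its oxygens as carbon dioxide, and the remaining carbon chain is a diene with one ester group on each inner carbon.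

As drawn, from left to right, this step is a retro-hetero-Diels-Alder loss of carbon dioxide from a 3,6-dihydro-2-pyranone to a diene.

The forecaster reasoned that the barrier came from two single bonds that had to stretch before the new double bonds were well developed. It expected the ester groups on C2 and C6 to lower that barrier a little through conjugation with the forming diene. For the overall energy, the forecaster reasoned that the two strong carbon-oxygen double bonds of carbon dioxide would more than repay the single bonds lost. It expected the conjugation of the new diene to add to that gain, so the step should run downhill in electronic energy.

How high is the climb? What follows is electronic energy at ωB97M-V/def2-TZVP on geometries from B3LYP-D3(BJ)/def2-SVP in the gas phase wherever nothing else is named, with each barrier counted from the reactant at its lowest located minimum. The calculation gives a barrier of 45.7 kcal/mol in electronic energy above the reactant at its lowest located minimum at ωB97M-V/def2-TZVP//B3LYP-D3(BJ)/def2-SVP in the gas phase. The blind forecast of 38.0 kcal/mol for the barrier in electronic energy above the reactant at its lowest located minimum at ωB97M-V/def2-TZVP//B3LYP-D3(BJ)/def2-SVP in the gas phase lies 7.7 kcal/mol under the calculated value.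

The same saddle point can be quoted in other kinds of energy. Zero-point energy is the vibrational energy that a molecule keeps even at absolute zero. With that term included, the climb comes out as a barrier of 43.1 kcal/mol in electronic energy with zero-point energy above the reactant at its lowest located minimum at ωB97M-V/def2-TZVP//B3LYP-D3(BJ)/def2-SVP in the gas phase. Enthalpy brings a barrier of 43.2 kcal/mol in enthalpy above the reactant at its lowest located minimum at ωB97M-V/def2-TZVP//B3LYP-D3(BJ)/def2-SVP in the gas phase. The harmonic treatment of free energy brings a barrier of 43.4 kcal/mol in free energy (harmonic, 1 atm) above the reactant at its lowest located minimum at ωB97M-V/def2-TZVP//B3LYP-D3(BJ)/def2-SVP in the gas phase. Treating the low modes after Grimme gives a barrier of 43.3 kcal/mol in free energy (low modes after Grimme, 1 atm) above the reactant at its lowest located minimum at ωB97M-V/def2-TZVP//B3LYP-D3(BJ)/def2-SVP in the gas phase. Changing the standard state in the harmonic case gives a barrier of 43.4 kcal/mol in free energy (harmonic, 1 M) above the reactant at its lowest located minimum at ωB97M-V/def2-TZVP//B3LYP-D3(BJ)/def2-SVP in the gas phase. The same change with the Grimme low modes gives a barrier of 43.3 kcal/mol in free energy (low modes after Grimme, 1 M) above the reactant at its lowest located minimum at ωB97M-V/def2-TZVP//B3LYP-D3(BJ)/def2-SVP in the gas phase.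

So far every count has started from the reactant at its lowest located minimum. The path has its own reactant end as well, and the calculation there has a barrier of 45.7 kcal/mol in electronic energy above the minimum at the reactant end of the path at ωB97M-V/def2-TZVP//B3LYP-D3(BJ)/def2-SVP in the gas phase.

Where does the step lead? The path closes with a -4.2 kcal/mol reaction energy in electronic energy between the minima at the two ends of the path at ωB97M-V/def2-TZVP//B3LYP-D3(BJ)/def2-SVP in the gas phase. The calculation also holds a -4.5 kcal/mol reaction energy in electronic energy between the minima at the two ends of the path at B3LYP-D3(BJ)/def2-SVP in the gas phase. The step shows a -0.2 kcal/mol reaction energy in electronic energy between the separate, relaxed molecules of the two sides at ωB97M-V/def2-TZVP//B3LYP-D3(BJ)/def2-SVP in the gas phase. The blind forecast of -8.0 kcal/mol for the reaction energy in electronic energy between the separate, relaxed molecules of the two sides at ωB97M-V/def2-TZVP//B3LYP-D3(BJ)/def2-SVP in the gas phase lies 7.8 kcal/mol under the calculated value.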